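We put the labelled reaction on the board, `N#Cc1ccc(-c2cc[c:6](-[c:5]3[n:2][o:1][c:9](=O)[o:4]3)s2)cc1>>N#Cc1ccc(-c2cc[c:6]([N:2]=[C:5]=[O:4])s2)cc1.O=[C:9]=[O:1]`, and we begin with what sits around the reacting atoms. The five-membered ring holds C5, N2, O1, C9 and O4. C5 stands between N2 and O4 and carries the substituent outside the ring, joined through C6 of a thiophene ring. C6 is bonded to the sulfur of that thiophene, and the other carbon next to the sulfur bears a phenyl ring with a cyano group at its para position. That end of the molecule stands unchanged on the right-hand side. C9 stands between O1 and O4 and carries a carbonyl oxygen outside the ring. N2 is bonded to O1.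

Now we read the right-hand side. C6 carries N2 directly, N2 is double-bonded to C5, and C5 is double-bonded to O4. O1, C9 and the carbonyl oxygen stand apart as a separate molecule. So C6-N2 forms, and C6-C5, N2-O1 and C9-O4 break. C5-O4 gains double-bond character, and O1-C9 rises to a double bond.

The step drawn here, read from left to right, is a loss of carbon dioxide from a dioxazolone to an isocyanate (the Lossen type).

The saddle point of this step and the minima on both sides were optimised at B3LYP-D3(BJ)/def2-SVP, and each other level here is a single point on those structures. How high does the saddle point stand above the reactant? How far does that height move when we keep the structures and change the level? And what is the energy of the whole step?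

Energies are given in electronic energy at B3LYP-D3(BJ)/def2-SVP in the gas phase and a barrier is counted from the reactant at its lowest located minimum, unless something else is named.

We take the two other levels in turn; they share a functional and differ in basis set. From B3LYP-D3(BJ)/def2-SVP to ωB97X-D/6-311+G(d,p)//B3LYP-D3(BJ)/def2-SVP the barrier, counted from the reactant at its lowest located minimum, rises by 1.4 kcal/mol; both barriers are in electronic energy in the gas phase. For the second of them, from B3LYP-D3(BJ)/def2-SVP to ωB97X-D/def2-TZVP//B3LYP-D3(BJ)/def2-SVP the barrier, counted from the reactant at its lowest located minimum, rises by 4.3 kcal/mol; both barriers are in electronic energy in the gas phase.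

Now the heights themselves, level by level: keeping the structures of the saddle point and of the minima on both sides as B3LYP-D3(BJ)/def2-SVP gave them, the barrier in electronic energy above the reactant at its lowest located minimum in the gas phase is 40.7 kcal/mol at B3LYP-D3(BJ)/def2-SVP, 42.1 kcal/mol at ωB97X-D/6-311+G(d,p) and 45.0 kcal/mol at ωB97X-D/def2-TZVP.

That leaves the two ends of the step, the reactant on one side and the isocyanate `N#Cc1ccc(-c2ccc(N=C=O)s2)cc1` with carbon dioxide `O=C=O` on the other. The calculation assigns the step a -40.1 kcal/mol reaction energy in electronic energy between the separate, relaxed molecules of the two sides at B3LYP-D3(BJ)/def2-SVP in the gas phase. Next on the board comes a -42.9 kcal/mol reaction energy in electronic energy between the separate, relaxed molecules of the two sides at ωB97X-D/6-311+G(d,p)//B3LYP-D3(BJ)/def2-SVP in the gas phase. The third level gives a -40.9 kcal/mol reaction energy in electronic energy between the separate, relaxed molecules of the two sides at ωB97X-D/def2-TZVP//B3LYP-D3(BJ)/def2-SVP in the gas phase.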